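`CO[B:4](OC)[CH2:2]/[CH:5]=[CH:9]\C.FC(F)[CH:1]=[O:7]`

Two methoxy groups sit on boron B4 in `CO[B:4](OC)[CH2:2]/[CH:5]=[CH:9]\C.FC(F)[CH:1]=[O:7]>>CO[B:4](OC)[O:7][C@H:1](C(F)F)[C@H:9](C)[CH:5]=[CH2:2]`, and the remaining bond of B4 runs to the methylene carbon C2. C2 is joined to C5, C5 is double-bonded to C9, and C9 carries a methyl group, which stands on the same side of that double bond as C2. The aldehyde carbon C1 bears a hydrogen and a difluoromethyl group and is double-bonded to O7. The step drawn here, read from left to right, is an allylboration of an aldehyde. The boron partner is a dimethyl boronate whose allyl unit runs C2, C5, C9, with B4 on one end and the methyl group on the other. Two bonds form: C9-C1 joins the methyl-bearing end of the allyl unit to the aldehyde carbon, and B4-O7 joins boron to the aldehyde oxygen. One bond breaks: C2-B4, the link between boron and the allyl unit. The carbon-oxygen double bond O7-C1 drops to a single bond. Along the allyl unit, C9-C5 drops to a single bond and C5-C2 rises to a double bond. What is new in the product is a borate ester: B4 bears three oxygen atoms and no carbon, O7 links it to C1, C9 bears a terminal vinyl group, and C1 and C9 are stereocentres as drawn. In the calculation, the reacting atoms C1, O7, B4, C2, C5 and C9 form a ring of six atoms at the saddle point, in a chair shape. Counted from the complex of the two partners: electronic energies, gas phase, geometries from B3LYP-D3(BJ)/def2-SVP throughout. Counted from the separated molecules this step's barrier at B3LYP-D3(BJ)/def2-SVP is negative, -2.5 kcal/mol: the two first bind to a complex 10.5 kcal/mol below them, and the saddle point still lies below where they started; so the barriers here count from that complex. One caution: in a basis of this size each partner borrows the other's basis functions once the two are close, which lowers the complex and the transition state by a few kcal/mol against the separated molecules (basis-set superposition). Between B3LYP-D3(BJ)/def2-SVP and B3LYP-D3(BJ)/def2-TZVP this step's barrier moves by +2.7 kcal/mol: from 8.0 kcal/mol to 10.7 kcal/mol. In its class, 112 steps computed alike, the same change comes to +3.2 kcal/mol in the median and to between +2.5 kcal/mol and +3.6 kcal/mol in eight of ten: this step lies inside that span. In eight of ten or more of these steps the class's median, added to the barrier at B3LYP-D3(BJ)/def2-SVP, gave the barrier at B3LYP-D3(BJ)/def2-TZVP to within 0.7 kcal/mol: on a next step of the class computed alike allow for that much. On this step itself 8.0 kcal/mol with the median added gives 11.2 kcal/mol, 0.5 kcal/mol from the 10.7 kcal/mol at B3LYP-D3(BJ)/def2-TZVP: within that allowance; without the median added the miss is 2.7 kcal/mol; this step is one of the 112 steps counted.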